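What can be trusted before any energy is known? Only the drawing: `COC(=O)[N:4]=[N+:2]=[N-:8].C[C:7]#[C:6]C(F)F>>COC(=O)[n:4]1[n:2][n:8][c:7](C)[c:6]1C(F)F`. The azide `COC(=O)[N:4]=[N+:2]=[N-:8]` carries an ester group on N4, the nitrogen that will bond to C6. The alkyne `C[C:7]#[C:6]C(F)F` has a methyl group on C7 and a difluoromethyl group on C6. Its partner in the comparison, `C[C:7]#[C:6]CCC`, keeps the methyl group on C7 and has a propyl group on C6. That is the one change, and it sits directly on an atom that gains a bond. N4-C6 forms and N8-C7 forms. The drawn product has a five-membered ring.

What might one expect from these structures alone? The forecaster reasoned that the ester group would pull density from the azide. It argued that the azide should then work best with an alkyne able to donate into it. A propyl group should leave the triple bond rich enough for that donation. The difluoromethyl group should drain the triple bond and leave C6 less ready to bond to N4. The forecaster expected the propyl member to have the lower barrier, and it guessed a definite size for the gap.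

Here the level is ωB97M-V/def2-TZVP//B3LYP-D3(BJ)/def2-SVP in the gas phase, energies are told in electronic energy and a barrier is measured from the complex of the two partners, save where something else is named. The blind forecast that the propyl member would have the lower barrier does not hold: the barrier in electronic energy above the complex of the two partners at ωB97M-V/def2-TZVP//B3LYP-D3(BJ)/def2-SVP in the gas phase for the propyl member, 26.5 kcal/mol, is higher than that for the difluoromethyl member, 25.4 kcal/mol. On the width of the gap, the blind forecast of 1.5 kcal/mol for the gap by which the propyl member would lie below the other, both barriers taken in electronic energy above the complex of the two partners at ωB97M-V/def2-TZVP//B3LYP-D3(BJ)/def2-SVP in the gas phase, came out 2.6 kcal/mol too large.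

How far apart, then, do the two barriers stand? The barrier in electronic energy above the complex of the two partners at ωB97M-V/def2-TZVP//B3LYP-D3(BJ)/def2-SVP in the gas phase of the propyl member lies 1.1 kcal/mol above that of the difluoromethyl member. Does that difference depend on the method? The difluoromethyl member shows a 21.5 kcal/mol barrier in electronic energy above the complex of the two partners at B3LYP-D3(BJ)/def2-SVP in the gas phase for the difluoromethyl member. The propyl member comes to a 22.9 kcal/mol barrier in electronic energy above the complex of the two partners at B3LYP-D3(BJ)/def2-SVP in the gas phase for the propyl member.

An energy gap says nothing yet about the structures at the saddle point, and those have to be examined next. The group stands on C6. The bond to ask about is N4-C6, and then N8-C7, along with the charges on N4 and N8. The charges are IAO charges and the bond orders are of Wiberg's kind, in the IAO basis, at B3LYP-D3(BJ)/def2-SVP. The two members are about the same in the share of its change in bond order that N4-C6 has made, the share of its change in bond order that N8-C7 has made, the charge on N4 and the charge on N8, all at the transition state. Within the difluoromethyl member, N8-C7 and N4-C6 are about equally far along at the transition state of the difluoromethyl member. And where on the path do the saddle points lie? The transition state is early in both members. Where does the step end? The reaction energy in electronic energy between the minima at the two ends of the path at ωB97M-V/def2-TZVP//B3LYP-D3(BJ)/def2-SVP in the gas phase for the difluoromethyl member, -58.5 kcal/mol, and that for the propyl member, -58.8 kcal/mol, are about the same.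

What remains to be asked about are the two carbons of the triple bond. Take C6, the atom that carries the group: the charge on C6 at the transition state of the propyl member, 0.01 e, is more positive than that at the transition state of the difluoromethyl member, -0.06 e. Then C7, which carries the methyl group in both members: the charge on C7 at the transition state of the difluoromethyl member, 0.00 e, is more positive than that at the transition state of the propyl member, -0.06 e. Does the charge on C7 go along with the barrier here?

In this pair the lower barrier in electronic energy above the complex of the two partners at ωB97M-V/def2-TZVP//B3LYP-D3(BJ)/def2-SVP in the gas phase goes with the more positive charge on C7 at the transition state.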